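`C1CC([C:4]([CH:6]=[C:7]=[O:10])=[O:1])C1.CO[C:5]#[CH:9]>>CO[c:5]1[o:1][c:4](C2CCC2)[cH:6][c:7](=[O:10])[cH:9]1`

`C1CC([C:4]([CH:6]=[C:7]=[O:10])=[O:1])C1.C[C:5]#[CH:9]>>C[c:5]1[o:1][c:4](C2CCC2)[cH:6][c:7](=[O:10])[cH:9]1`

The two reactions drawn here belong to one class: read from left to right, each is a [4+2] cycloaddition of an alpha-oxoketene with an alkyne to a 4H-pyran-4-one.

Both reactions start from the same alpha-oxoketene. In this molecule a cyclobutyl group stands on the ketone carbon C4, which carries O1 as its carbonyl oxygen. C4 is joined to C6, a carbon with one hydrogen, and C6 is doubly bonded to the ketene carbon C7, which carries O10. The partner in each reaction is a terminal alkyne, with C9 as its end bearing hydrogen and C5 as its substituted end. In the methoxy member and the methyl member alike, O1-C5 and C7-C9 form, and no bond breaks as drawn. O1-C4 drops to a single bond, C4-C6 rises to a double bond, C6-C7 drops to a single bond, and the triple bond C5-C9 becomes a double bond. The one group that is changed stands on C5, an atom that gains a bond: the methoxy member has a methoxy group there, attached through its oxygen, and the methyl member has a methyl group. Each product is a six-membered ring with one oxygen atom and a ring ketone. Its ring runs through O1, C4, C6, C7, C9 and C5, with the cyclobutyl group on C4, O10 on C7 and the changed group on C5.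

Each structure is the one optimised at B3LYP-D3(BJ)/def2-SVP, whatever the level of its energy; no lower barrier is named where the two lie within 1.0 kcal/mol; electronic energy and the gas phase hold for every barrier here; both members' barriers are counted from the separated molecules.

For the methoxy member the barrier at M06-2X/def2-TZVP is 10.9 kcal/mol, for the methyl member it is 21.2 kcal/mol, a gap of 10.3 kcal/mol with the methoxy member as the lower.

At ωB97M-V/def2-TZVP the barrier is 10.0 kcal/mol for the methoxy member and 19.8 kcal/mol for the methyl member: the two lie 9.8 kcal/mol apart, and the methoxy member has the lower barrier.

Set against M06-2X/def2-TZVP, ωB97M-V/def2-TZVP moves the methoxy member's barrier by -0.9 kcal/mol and the methyl member's by -1.4 kcal/mol: the gap (the methyl member's barrier less the methoxy member's) goes from +10.3 kcal/mol to +9.8 kcal/mol and so moves by 0.5 kcal/mol.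

For the 333 pairs counted in this class, which 229 reactions make up, barriers move by 0.9 kcal/mol in the median, gaps by 0.3 kcal/mol, each taken without its sign; in eight of ten pairs the gap moves by 0.5 kcal/mol at most; the order that is called at M06-2X/def2-TZVP, in 231 pairs, stands at ωB97M-V/def2-TZVP in 212, is turned round in none and is too close to call in 19; the count holds this pair too.

Where a further pair of the class comes in, the gap at M06-2X/def2-TZVP carries over to ωB97M-V/def2-TZVP as it is, within 0.5 kcal/mol in eight cases of ten; a single barrier is another matter: its median move, 0.9 kcal/mol, is at least twice the gap's, 0.3 kcal/mol; the 0.5 kcal/mol comes from the spread of the gaps' moves and holds nothing of the error of either level.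

For this pair the gap's move is 0.5 kcal/mol: within the 0.5 kcal/mol of eight in ten; the order of the two holds, with the methoxy member the lower at M06-2X/def2-TZVP as at ωB97M-V/def2-TZVP.

How often such an estimate holds was counted on some computed cases of the class; for further cases it may hold less often.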